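In `COC(=O)C[C:8]#[N+:5][S-:4].COC(=O)[C:7]#[C:6]C(F)(F)F>>COC(=O)C[c:8]1[n:5][s:4][c:6](C(F)(F)F)[c:7]1C(=O)OC` the bonds to be made are C8-C7 and S4-C6, and none has to be broken outright. As drawn, from left to right, this step is a 1,3-dipolar cycloaddition of a nitrile sulfide to an alkyne. The nitrile sulfide `COC(=O)C[C:8]#[N+:5][S-:4]` presents a chain of three reacting atoms: C8 is triple-bonded to N5, and N5 is singly bonded to S4. As drawn, N5 carries the positive formal charge and S4 the negative one, and S4 bears no other substituent. Beyond N5, C8 bears a methylene group, and that methylene group is attached to the carbonyl carbon of a methyl ester. The alkyne `COC(=O)[C:7]#[C:6]C(F)(F)F` supplies the other two reacting atoms, C7 and C6, joined by a triple bond. Its two ends carry different groups: C7 bears a methyl ester group directly, and C6 bears a trifluoromethyl group. Neither alkyne carbon carries a hydrogen. The labels pair the ends of the two molecules: C8, the carbon end of the nitrile sulfide, is joined to C7, the carbon with the ester group, and S4, the sulfur end, is joined to C6, the carbon with the trifluoromethyl group. What is new in the product `COC(=O)C[c:8]1[n:5][s:4][c:6](C(F)(F)F)[c:7]1C(=O)OC` is a five-membered ring of S4, N5, C8, C7 and C6, closed by the new bonds C8-C7 and S4-C6. C8-N5 and C7-C6 are both ring bonds in the product, and the two formal charges are gone. Electronic energies in the gas phase, barriers from the complex of the two partners; both levels on geometries from B3LYP-D3(BJ)/def2-SVP. At B3LYP-D3(BJ)/def2-SVP the saddle point lies 6.3 kcal/mol below the separated molecules and above the complex to which they first bind, 11.5 kcal/mol below them: the barriers here count from that complex. One caution: in a basis of this size each partner borrows the other's basis functions once the two are close, which lowers the complex and the transition state by a few kcal/mol against the separated molecules (basis-set superposition). From B3LYP-D3(BJ)/def2-SVP to ωB97M-V/def2-TZVP this step's barrier goes from 5.2 kcal/mol to 6.0 kcal/mol: by +0.8 kcal/mol. The 363 steps of its class computed alike show +2.1 kcal/mol in the median for that change, eight of ten between +0.8 kcal/mol and +3.1 kcal/mol: this step lies at the lower edge of that span. The barrier at B3LYP-D3(BJ)/def2-SVP with the class's median added came within 1.3 kcal/mol of the barrier at ωB97M-V/def2-TZVP in eight of ten or more of these steps: allow for as much on a next step of the class. On this step itself 5.2 kcal/mol with the median added gives 7.3 kcal/mol, 1.3 kcal/mol from the 6.0 kcal/mol at ωB97M-V/def2-TZVP: within that allowance; without the median added the miss is 0.8 kcal/mol; this step is one of the 363 steps counted.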